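`C[C:10]1=[CH:8][CH2:3][S:9](=O)(=O)[CH2:2][CH:7]=[C:4]1c1ccncc1`

C3-S9 and C2-S9 are the bonds to look at in the reaction `C[C:10]1=[CH:8][CH2:3][S:9](=O)(=O)[CH2:2][CH:7]=[C:4]1c1ccncc1>>C/[C:10]([CH:8]=[CH2:3])=[C:4](\c1ccncc1)[CH:7]=[CH2:2].O=[S:9]=O`.

As drawn, from left to right, this step is a cheletropic loss of sulfur dioxide from a 2,7-dihydrothiepine 1,1-dioxide to a hexa-1,3,5-triene whose middle double bond is cis along the chain. In the triene that forms, the chain runs cis through the middle double bond, so the two other groups on that bond, one of them a methyl group, stand cis to each other; whether the bond is labelled E or Z depends only on the priority ranks of its groups.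

What are the molecules on the two sides? The reactant is a seven-membered ring with one sulfur atom, which carries two oxygen atoms and has a methylene group on each side. The ring's other four carbons form two double bonds joined by a single bond. One product is an open chain of six carbons with three double bonds, and the other is sulfur dioxide.

Which bonds are gone on the product side? C3-S9 and C2-S9 break, and S9 leaves the carbon skeleton with its two oxygen atoms.

Which bonds are new on the product side? The two sides share one carbon skeleton, and no pair of carbons is joined in the triene that stood unjoined in the ring. The new bonds are double bonds along that skeleton: C3-C8 rises to a double bond, C7-C2 rises to a double bond and C10-C4 rises to a double bond. C8-C10 drops to a single bond, and C4-C7 drops to a single bond.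

What sits at these atoms? C3 and C2 each carry two hydrogens and become the methylene ends of the chain. C8 and C7 each carry one hydrogen. C10 bears the methyl group. C4 bears a pyridine ring, attached through the ring carbon opposite its nitrogen.

One set of geometries, optimised at B3LYP-D3(BJ)/def2-SVP, serves both levels; the comparison is of electronic energies in the gas phase; each reaction energy is taken between the separate, relaxed molecules of the two sides. This step's reaction energy is 16.0 kcal/mol at B3LYP-D3(BJ)/def2-SVP and 23.5 kcal/mol at ωB97M-V/def2-TZVP; the shift is +7.5 kcal/mol. Within the class, over 137 counted steps, the median shift is +7.2 kcal/mol, with eight of ten between +5.3 kcal/mol and +8.6 kcal/mol; this step is among those counted and lies inside that span. For a further step of this class, its reaction energy at B3LYP-D3(BJ)/def2-SVP plus 7.2 kcal/mol stands for the one at ωB97M-V/def2-TZVP; the margin is 1.9 kcal/mol (how far the span above reaches from its median); the margin tells how well the one level can stand in for the other in this class, not how accurate either is. On this step: 16.0 kcal/mol plus 7.2 kcal/mol gives 23.2 kcal/mol; the calculation at ωB97M-V/def2-TZVP has 23.5 kcal/mol; 0.3 kcal/mol apart, inside the margin.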